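The drawn structures are these: `C#Cc1cc([C@@H](Cc2ccccc2)[OH:8])c2cn[nH]c2c1.CN(C)c1cc[n+:1]([C:3](C)=O)cc1.CC(C)[C:4](=O)[O-:2]>>C#Cc1cc([C@@H](Cc2ccccc2)[O:8][C:3](C)=O)c2cn[nH]c2c1.CC(C)[C:4](=O)[OH:2].CN(C)c1cc[n:1]cc1`. The substrate carries a secondary alcohol, O8-H8, on a carbon that also bears a benzyl group and a fused ring system with an alkyne on it. The acetyl dimethylaminopyridinium has its positive charge on the ring nitrogen N1, and the acetyl carbon C3 is bonded to that nitrogen. The isobutyrate has its negative charge drawn on O2. On the right, O8 is bonded to C3 in the acetate of the alcohol, the former H8 is bonded to O2, and N1 is the neutral ring nitrogen of the dimethylaminopyridine. Between the two sides O8-C3 forms, H8-O2 forms, C3-N1 breaks and O8-H8 breaks.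

What happens here is an acyl transfer from an acyl pyridinium ion to an alcohol, with a carboxylate taking the proton.

What could be said of the barrier from these structures alone? The forecaster saw the structures, the changing bonds, the method and the questions, and no number. The forecaster pictured the alcohol oxygen attacking C3 with the isobutyrate taking H8 onto O2. The forecaster reasoned that the charged pair would gain much from collapsing towards neutral products. The forecaster expected one main cost to be the bending of the planar acyl carbon towards tetrahedral geometry. Removing the proton from the alcohol would be uphill in isolation. The forecaster reasoned that the developing bond to C3 would pay for that.

What should the transition state look like? The forecaster reasoned that the dimethylamino group would stabilise the acylpyridinium and make it a less eager electrophile. The forecaster judged that a neutral alcohol would be a weak nucleophile towards this stabilised acyl cation. The alcohol should need substantial alkoxide character before bonding to C3. The proton should therefore stand largely on the carboxylate at the transition state. H8-O2 should be only slightly stretched relative to a normal acid hydroxyl bond. O8-C3 should be well formed at that point. That bond should also be long compared with a finished single bond.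

How high is the barrier in the calculation? The origin of the energies and structures is a neural network potential named OrbMol v2. The potential stands in for ωB97M-V/def2-TZVPD. Every electronic energy carries a correction from a small network taught on related steps at the potential's target DFT level. The scale is gas-phase electronic energy, from the starting minimum; at the reactant end the molecules lie together as one complex. The step as a whole comes with an energy of reaction of -15.2 kcal/mol, from start to end of the path, the products staying together as one complex. The climb comes out as a barrier of 4.7 kcal/mol, and the blind forecast of 9.0 kcal/mol for the barrier turned out 4.3 kcal/mol too high. Only one starting conformer and arrangement of the partners was followed.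

Now the transition state itself. GFN2-xTB provided the Wiberg bond orders. For the two bonds that break, the reactant has C3-N1 at 1.48 Å at the reactant end and O8-H8 measuring 1.01 Å at the path's reactant end. The optimised saddle point has a C3-N1 length of 1.53 Å at the saddle and O8-H8 measuring 1.24 Å at the saddle. The same structure carries C3-N1 with a bond order of 0.83 and O8-H8 with a bond order of 0.34. Within the isobutyrate, the saddle point has C4-O2 with a bond order of 1.32.

How close is O8 to C3? The saddle point gives this contact as O8-C3 with a bond order of 0.28. The acetylated product shows O8-C3 of length 1.37 Å at the end of the path. The transition state has O8-C3 of length 2.01 Å at the saddle, and the guess of 1.72 Å for O8-C3 ended up 0.29 Å too short.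

One question remains, the proton on its new partner. The saddle point has H8-O2 with a bond order of 0.48. The product shows an H8-O2 separation of 0.98 Å at the end of the path. The transition state has H8-O2 of length 1.17 Å in the transition structure, and the guess of 1.10 Å for H8-O2 turned out 0.07 Å too short. Zero-point energy is not part of the electronic energies, and a hydrogen moves in this step. The path ends with the pyridine off the carbon, and a shallow adduct in between cannot be ruled out at the reference level.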